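Student: Which bonds go and which are new when this four-membered ring comes apart?

Tutor: Begin with the groups at the reacting atoms, as drawn in `C[C@@H:8]1[CH2:3][C:6](=O)[O:1]1>>C[CH:8]=[CH2:3].O=[C:6]=[O:1]`: a methyl group and one hydrogen on C8, two hydrogens on C3, a carbonyl oxygen on C6. The step drawn here, read from left to right, is a loss of carbon dioxide from a beta-lactone ([2+2] cycloreversion to an alkene). The left side is one molecule, `C[C@@H:8]1[CH2:3][C:6](=O)[O:1]1`, a ring of four atoms in the sequence C8, C3, C6, O1, closed by the bond from O1 to C8. C8 is its one stereocentre, drawn with a fixed configuration. The right side is two molecules: propene, `[CH2:3]=[CH:8]C`, holding C8 and C3, and carbon dioxide, `O=[C:6]=[O:1]`, holding C6 and O1. Two bonds break, C3-C6 and C8-O1. C3-C8 rises to a double bond. O1-C6 rises to a double bond, beside the double bond from C6 to the carbonyl oxygen. In propene, C8 is an alkene carbon and no stereocentre.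

Both levels are run on one set of geometries, from B3LYP-D3(BJ)/def2-SVP; the comparison is of electronic energies in the gas phase; by reaction energy is meant the difference between the separate, relaxed molecules of the two sides. This step's reaction energy is -7.6 kcal/mol at B3LYP-D3(BJ)/def2-SVP and -12.6 kcal/mol at B3LYP-D3(BJ)/def2-TZVP: a shift of -5.0 kcal/mol. Within the class, over 172 counted steps, the same change of level shifts the reaction energy by -6.0 kcal/mol in the median, by -6.7 kcal/mol to -5.1 kcal/mol in eight of ten; this step is among those counted and lies over that span. Given a further step of the class, its reaction energy at B3LYP-D3(BJ)/def2-SVP less 6.0 kcal/mol stands for the one at B3LYP-D3(BJ)/def2-TZVP, allowing 0.9 kcal/mol, as far as that span reaches from the median; the margin is on the shift between the two levels alone, not on how accurate either level is. Applied to this step, the rule turns -7.6 kcal/mol into -13.6 kcal/mol (less 6.0 kcal/mol); the calculation at B3LYP-D3(BJ)/def2-TZVP has -12.6 kcal/mol, 1.0 kcal/mol away, outside the margin.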